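Look at what sits at the reacting atoms in `FC(F)/[N:4]=[CH:5]/[O:1][c:2]1ccccc1>>FC(F)[N:4]([CH:5]=[O:1])[c:2]1ccccc1`. As drawn, from left to right, this step is a Chapman rearrangement. What do you see on the left? N4 carries a difluoromethyl group and a double bond to C5. That group's carbon bears two fluorines and one hydrogen. C5 carries one hydrogen and O1, and O1 joins C5 to C2, a carbon of the phenyl ring. And on the right? You have a formamide whose nitrogen, N4, bears three carbons: the difluoromethyl carbon, C5 of the formyl group and C2 of the phenyl ring. Which bonds change between the two drawings? C2-O1 breaks. C2-N4 forms, and C2 passes from O1 to N4. C5-N4 drops to a single bond. O1-C5 rises to a double bond. What does O1 have as a partner on the right? It has C5 alone, and you can read it as the oxygen of the formyl group. No structure was relaxed in a solvent model: each such model acts on the gas-phase geometries as they are; all barriers rest on electronic energies from B3LYP-D3(BJ)/def2-SVP; each barrier stands above the reactant at its lowest located minimum. This step's barrier is 47.8 kcal/mol in the gas phase and 46.2 kcal/mol in a conductor-like polarizable continuum model of acetonitrile, and the shift is -1.6 kcal/mol. In the class as counted, 151 steps, a median shift of -2.1 kcal/mol is found, and a span of -3.5 kcal/mol to -1.1 kcal/mol for eight of ten; this step, itself counted, lies within that span. As for a further step of this class, the estimate of the barrier in the conductor-like model of acetonitrile is the value in the gas phase less 2.1 kcal/mol, plus or minus 1.4 kcal/mol (so far does the span reach from its median); the margin is on the shift alone, not on how true the continuum model is; with 1.4 kcal/mol of margin on 2.1 kcal/mol, eight cases of ten share the sign of the shift, while its size runs from -3.5 kcal/mol to -1.1 kcal/mol. This step's barrier by the rule is 47.8 kcal/mol less 2.1 kcal/mol, which is 45.7 kcal/mol; the calculation in the conductor-like model of acetonitrile gives 46.2 kcal/mol, and that leaves 0.5 kcal/mol, inside the margin; without the 2.1 kcal/mol of the rule the gap is 1.6 kcal/mol.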